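A: The drawn reaction is `c1(C(/[CH:7]=[CH:6]/C=C/c2ccc(cc2)OC)=O)ccco1.[CH:1]1[CH:8]=[CH:5]C[CH:4]=1.C(Nc1cc(cc(c1)C(F)(F)F)C(F)(F)F)(Nc1cc(cc(c1)C(F)(F)F)C(F)(F)F)=S>>C([C@@H:7]1[C@H:4]2C[C@@H:5]([C@H:6]1/C=C/c1ccc(OC)cc1)[CH:8]=[CH:1]2)(=O)c1occc1.N(C(=S)Nc1cc(C(F)(F)F)cc(C(F)(F)F)c1)c1cc(cc(C(F)(F)F)c1)C(F)(F)F`

B: Where are the reacting atoms?

A: C6 and C7 are the doubly bonded carbons of the substrate. C7 carries the ketone carbon with its furan ring, and C6 carries a further alkene with the methoxyphenyl ring. C5, C8, C1 and C4 belong to the cyclopentadiene. The diaryl thiourea is drawn unchanged on both sides.

B: What changes in the drawing?

A: C6-C5 and C7-C4 form. C6-C7, C5-C8 and C1-C4 drop to single bonds, and C8-C1 rises to a double bond. The reaction is a Diels-Alder reaction of an unsaturated carbonyl compound with a thiourea beside it.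

B: What was the forecast from the structures?

A: The forecaster saw the drawings, the bonds that change, the method and the questions, but no number. The forecaster reasoned that the carbonyl group would polarise the alkene so that C6 would be the electrophilic end. It expected the largest lobe of the acceptor orbital at C6, and it expected C6-C5 to be the shorter forming bond at the transition state.

B: What role was the thiourea given?

A: The forecaster argued that the diaryl thiourea should bind the carbonyl oxygen and draw electron density out of the enone. It thought this binding would widen the gap between the two forming bonds. The forecaster judged that the methoxyphenyl vinyl group on C6 would work against this, but it expected no reversal. C7-C4 was expected to be the longer forming bond.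

B: And the barrier?

A: The forecaster thought the cyclopentadiene reactive and pre-organised. It reasoned that the conjugated, doubly substituted alkene would cost some reactivity. It expected the thiourea to lower the barrier. It assumed that all three partners would lie together in the reactants, so that their association would not reduce the barrier. From these points the forecaster inferred one figure for the barrier.

B: How high is it in the calculation?

A: In short, the measure is gas-phase electronic energy, from the reactant-side minimum; at the start of the path the molecules form a single complex. Behind both energies and geometries stands OrbMol v2, a neural network potential. The potential imitates ωB97M-V with def2-TZVPD. Geometries and energies both include a correction from a small network trained on related steps at the potential's target DFT level. The calculation arrives at a barrier of 23.9 kcal/mol. The blind guess of 15.5 kcal/mol for the barrier ended up 8.4 kcal/mol too low. Only one starting arrangement and conformer of the partners was followed.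

B: What does the whole step release or cost?

A: The step comes with a -11.4 kcal/mol reaction energy from the first minimum to the last, with the products still together as one complex.

B: How far have the bonds changed at the saddle point?

A: Here the bond orders are Wiberg values, computed with GFN2-xTB. The forming bonds show a C6-C5 bond order of 0.40 in the transition structure and a C7-C4 bond order of 0.23. Between the substrate's alkene carbons there is a C6-C7 bond order of 1.34. The cyclopentadiene carbons have a C5-C8 bond order of 1.40, a C8-C1 bond order of 1.40 and a C1-C4 bond order of 1.49.

B: And the lengths of the new bonds?

A: The product has C6-C5 at 1.57 Å at the end of the path and C7-C4 measuring 1.58 Å at the path's product end. The optimised saddle point shows C6-C5 of length 2.05 Å. The guess of 2.08 Å for C6-C5 came out 0.03 Å too long. For the other new bond, the structure has C7-C4 of length 2.34 Å at the saddle. The guess of 2.70 Å for C7-C4 proved 0.36 Å too long. The drawing leaves out a hydrogen bond from a hydrogen on nitrogen of the diaryl thiourea to a carbonyl oxygen, present at all three points. The drawing leaves out a hydrogen bond from another hydrogen on nitrogen of the diaryl thiourea to a carbonyl oxygen, present at all three points. The carbonyl group on the alkene lies under the diene (endo), and the other approach is not told here.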